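The trifluoromethyl member: `O=c1o[cH:1][cH:4][cH:5][cH:8]1.CC(=O)/[CH:7]=[CH:2]/C(F)(F)F>>CC(=O)[C@H:7]1[C@H:1]2OC(=O)[C@H:8]([CH:5]=[CH:4]2)[C@@H:2]1C(F)(F)F`

The chloro member: `O=c1o[cH:1][cH:4][cH:5][cH:8]1.CC(=O)/[CH:7]=[CH:2]/Cl>>CC(=O)[C@@H:7]1[C@@H:1]2OC(=O)[C@@H:8]([CH:5]=[CH:4]2)[C@H:2]1Cl`

Each of the two reactions drawn here, read from left to right, is a Diels-Alder reaction of a 2-pyrone with an alkene.

Both reactions share one diene, the pyrone `O=c1[cH:8][cH:5][cH:4][cH:1]o1`: a six-membered ring of one oxygen atom and five carbon atoms, with a carbonyl group on a ring carbon next to that oxygen. The other four ring carbons make up the diene: C1, bonded to the ring oxygen, then C4, C5 and C8, with C8 bonded to the carbonyl carbon. The partner in each reaction is an alkene with the double bond C2-C7, and C7 carries an acetyl group in both. Two bonds form in each reaction, C8-C2 and C1-C7, joining the diene ends to the alkene carbons. No bond breaks: the ring oxygen stays on C1, and the carbonyl carbon stays on C8. C4-C1 and C8-C5 each drop to a single bond, C2-C7 drops to a single bond, and C5-C4 rises to a double bond. The one group that differs stands on C2, an atom that gains a bond: the trifluoromethyl member has a trifluoromethyl group there, the chloro member a chlorine atom. Each product is a bicyclic lactone in which the oxygen atom and the carbonyl carbon of the pyrone form a bridge between C1 and C8. The new ring of carbon atoms in each product has six members. Its one double bond is C5-C4, and C2 and C7 retain their groups as saturated ring carbons.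

A gap is called only where it is larger than 1.0 kcal/mol; all barriers here are electronic energies from one level, B3LYP-D3(BJ)/def2-SVP; the energies in both media rest on the geometries optimised in the gas phase; a barrier means, for both members, the height above the separated molecules.

The trifluoromethyl member comes to a barrier of 11.7 kcal/mol in the gas phase, the chloro member to one of 16.3 kcal/mol: the two lie 4.6 kcal/mol apart, and the trifluoromethyl member has the lower barrier.

In a conductor-like polarizable continuum model of toluene, the trifluoromethyl member has a barrier of 12.6 kcal/mol and the chloro member one of 17.0 kcal/mol, a gap of 4.4 kcal/mol with the trifluoromethyl member as the lower.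

The change from the gas phase to the conductor-like model of toluene moves the trifluoromethyl member's barrier by +0.9 kcal/mol and the chloro member's by +0.7 kcal/mol; the chloro member's barrier less the trifluoromethyl member's makes a gap of +4.6 kcal/mol before the change and of +4.4 kcal/mol after, a move of 0.2 kcal/mol.

With 183 pairs of 132 reactions of this class counted, 0.3 kcal/mol is the median size of a barrier's move and 0.3 kcal/mol that of a gap's; eight of ten gaps move by 0.6 kcal/mol or less; among the 132 pairs with a called gap in the gas phase the order is the same in the conductor-like model of toluene for 124, the other way round for none and too close to call for 8; the count takes in this pair too.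

If a further pair of this class is in question, the gap in the gas phase carries over to the conductor-like model of toluene as it is, within 0.6 kcal/mol in eight cases of ten; a barrier by itself moves by 0.3 kcal/mol in the median, no further than a gap (0.3 kcal/mol); these numbers are on the change of medium alone, not on how true the continuum model is.

This pair's own move of the gap, 0.2 kcal/mol, lies within the 0.6 kcal/mol that covers eight cases of ten; and the order stands: the lower barrier is the trifluoromethyl member's in the gas phase and in the conductor-like model of toluene.

How often such an estimate holds was counted on some computed cases of the class; for further cases it may hold less often.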